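On seeing `CC(C)=[C:8](N)[CH2:7][C-:5]=[NH2+:1]`, the forecaster thought of a carbene. To the forecaster, the carbon C5 drawn with a negative charge next to the positively charged N1 was a divalent carbon that would take electron density from the nitrogen lone pair.

What has to happen can be read off the drawing. C5 is bonded to the methylene carbon C7, and C7 is bonded to the alkenyl carbon C8, which carries an amino group and is doubly bonded to a carbon with two methyl groups. In the step the bond C8-C7 breaks and the bond C8-C5 forms. The product is `[CH2:7]=[C:5]([NH2:1])[C:8](N)=C(C)C`, in which C5 bears the amino nitrogen N1 and is doubly bonded to C7.

How high should the climb be? The forecaster reasoned that the amino group on C5 would steady the carbene and would make a shift onto C5 harder. It reasoned that the migrating alkenyl carbon could bridge C7 and C5 through its pi system, which should ease the shift. The forecaster thought the two methyl groups would help that bridging. Weighing the two sides, the forecaster expected a value between these pulls.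

Where should the saddle point lie? The forecaster judged that the closed-shell conjugated product would make the step strongly exothermic. It reasoned that the transition state should therefore sit on the reactant side. The forecaster pictured C8 bridging the other two carbons, with C8-C7 expected to be stretched only somewhat and C8-C5 expected to be still long.

Now the geometry from the calculation. Three of the labelled atoms, C5, C7 and C8, make up a ring at the saddle point, and N1 stands outside it. The stationary point carries a single imaginary frequency of 488i cm-1. The bond to be made comes out with C8-C5 measuring 1.66 Å at the transition state, against C8-C5 measuring 1.49 Å at the product end of the path. On this distance, the blind forecast of 2.10 Å for C8-C5 at the transition state came out 0.44 Å too long.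

The next question is the bond that is given up. The optimised structures show C8-C7 measuring 1.52 Å at the reactant end of the path and C8-C7 measuring 1.78 Å at the transition state. The forecast of 1.72 Å for C8-C7 came out 0.06 Å too short, which counts as a hit.

How the two bonds share the motion across the saddle point is a separate matter. In the calculation, C8-C7 makes up 76% of the stretching of the two forming and breaking bonds in the imaginary mode, and C8-C5 makes up 24% of the stretching of the two forming and breaking bonds in the imaginary mode.

How far have the bonds come? A word on the bookkeeping is needed here: bond orders are Wiberg bond orders in the IAO basis and charges are IAO charges, at B3LYP-D3(BJ)/def2-SVP. The saddle point has a C8-C5 bond order of 0.69 at the transition state and a C8-C7 bond order of 0.56. The two bonds that only change their order show a C5-N1 bond order of 1.19 and a C5-C7 bond order of 1.32. Expressed as progress, C8-C5 has made 67% of its change in bond order, while C8-C7 has made 43% of its change in bond order. Over both, on average the two forming and breaking bonds stand at 55% of their change in bond order. As to the place of the saddle point on the path, the blind forecast that the transition state would be early does not hold: the transition state is central.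

Do the charges on the three ring carbons move on the way up? The carbene carbon appears as C5 with a charge of -0.14 e at the reactant end of the path and as C5 with a charge of -0.13 e at the transition state. The migrating carbon is found as C8 with a charge of 0.11 e at the reactant end of the path and C8 with a charge of 0.13 e at the transition state. For the methylene carbon the analysis has C7 with a charge of -0.26 e at the reactant end of the path and C7 with a charge of -0.22 e at the transition state.

What remains is the energy. The convention is this: barriers are counted from the minimum at the reactant end of the path; unless something else is named they are given in electronic energy, in the gas phase, at ωB97M-V/def2-TZVP//B3LYP-D3(BJ)/def2-SVP. From end to end the step comes with a -33.5 kcal/mol reaction energy in electronic energy between the minima at the two ends of the path at ωB97M-V/def2-TZVP//B3LYP-D3(BJ)/def2-SVP in the gas phase. The calculation finds a 35.8 kcal/mol barrier in electronic energy above the minimum at the reactant end of the path at ωB97M-V/def2-TZVP//B3LYP-D3(BJ)/def2-SVP in the gas phase. The blind forecast of 24.0 kcal/mol for the barrier in electronic energy above the minimum at the reactant end of the path at ωB97M-V/def2-TZVP//B3LYP-D3(BJ)/def2-SVP in the gas phase came out 11.8 kcal/mol too low.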